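A: On seeing `CN(C)C[CH:3](N)[CH2:6][OH:9]>>[H]/[O+:9]=[C-:6]\[H].CN(C)C[CH2:3]N`, the forecaster thought of a concerted fragmentation of a primary alcohol. As drawn, C3-C6 breaks, H6 passes from C6 to C3, and C6 leaves with O9 as the small fragment `[H]/[C-]=[O+]\[H]`.

B: What should that cost?

A: The forecaster reasoned that the step is the reverse of a carbene inserting into a carbon-hydrogen bond. The forecaster mistakenly took such insertions to be almost barrierless, which is true of singlet methylene but not of an oxygen-stabilised carbene like this one, and concluded that the way back would have to climb nearly the whole hill plus a small extra.

B: Would the amines help?

A: The forecaster judged that neither amine group could do much for the carbene centre on C6. The hydroxyl group on C6 would be the only donor.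

B: Then where would the barrier land?

A: The forecaster expected a barrier near the carbon-carbon bond energy. It should stay somewhat below the full homolysis cost because the hydrogen shift would be concerted.

B: And the geometry at the top?

A: The forecaster pictured C3-C6 stretched far with H6 bridging the two carbons. The forecaster argued that so heavily endothermic a step should have a late, product-like saddle point.

B: Now the calculation. What kind of stationary point is there?

A: The saddle point carries a single imaginary frequency of 1192i cm-1, and the path runs in one stage.

B: Which motion lives in that mode?

A: Of the stretching of the three forming and breaking bonds in the imaginary mode, C3-H6 makes up 75%, and of the stretching of the three forming and breaking bonds in the imaginary mode, C6-H6 makes up 24%. For the remaining bond, of the stretching of the three forming and breaking bonds in the imaginary mode, C3-C6 makes up 1%.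

B: Take the carbon-carbon bond next. How long does it get?

A: The optimised structures show a C3-C6 distance of 1.54 Å at the reactant end of the path and a C3-C6 distance of 2.30 Å at the transition state. The forecast of 2.20 Å for C3-C6 came out 0.10 Å too short, which counts as a hit.

B: And the hydrogen on its way across?

A: On the carbon that gives it up, the path has a C6-H6 distance of 1.10 Å at the reactant end of the path and a C6-H6 distance of 1.25 Å at the transition state. On the receiving carbon there is a C3-H6 distance of 1.10 Å at the product end of the path, and the saddle point has a C3-H6 distance of 1.38 Å at the transition state. The forecast of 1.35 Å for C3-H6 came out 0.03 Å too short, which counts as a hit. Comparing the two contacts of H6, C6-H6 at the transition state, 1.25 Å, is shorter than C3-H6, 1.38 Å.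

B: Distances aside, how far has the bonding come?

A: Here the charges are IAO charges and the bond orders are of Wiberg's kind, in the IAO basis, at B3LYP-D3(BJ)/def2-SVP. The saddle point has C3-H6 with a bond order of 0.37 at the transition state, C6-H6 with a bond order of 0.57 and C3-C6 with a bond order of 0.47. The link to oxygen appears as C6-O9 with a bond order of 1.27.

B: As progress along each bond?

A: C3-H6 has made 39% of its change in bond order, and C6-H6 has made 40% of its change in bond order. For the carbon skeleton, C3-C6 has made 52% of its change in bond order. On average the three forming and breaking bonds stand at 44% of their change in bond order, with a synchronicity of 0.91 at the transition state. The blind forecast that the transition state would be late does not hold: the saddle point is central.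

B: What do the two carbons carry in charge?

A: The calculation places -0.02 e on C6 at the reactant end of the path and -0.16 e on C6 at the transition state. The other carbon has -0.01 e on C3 at the reactant end of the path and -0.09 e on C3 at the transition state.

B: That leaves the energy. On what footing?

A: Throughout, the level is ωB97M-V/def2-TZVP//B3LYP-D3(BJ)/def2-SVP in the gas phase and the energies are given in electronic energy, unless something else is named; a barrier is counted from the minimum at the reactant end of the path. The step as a whole has a reaction energy in electronic energy between the minima at the two ends of the path at ωB97M-V/def2-TZVP//B3LYP-D3(BJ)/def2-SVP in the gas phase that comes to 63.9 kcal/mol.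

B: And the climb to the saddle point?

A: The computed profile has a barrier in electronic energy above the minimum at the reactant end of the path at ωB97M-V/def2-TZVP//B3LYP-D3(BJ)/def2-SVP in the gas phase that comes to 88.1 kcal/mol. The blind forecast of 88.0 kcal/mol for the barrier in electronic energy above the minimum at the reactant end of the path at ωB97M-V/def2-TZVP//B3LYP-D3(BJ)/def2-SVP in the gas phase came out 0.1 kcal/mol too low, which counts as a hit.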